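In `[H]/N=[CH:4]/[N:6](N)/[C:5](C)=[N:3]/[H]>>[H]/N=[CH:4]/[NH:3]/[C:5](C)=[N:6]/N` the bond to be made is C4-N3 and the bond to be broken is N6-C4. In this step, as in every member of its class, a carbon-nitrogen bond forms, a carbon-nitrogen bond breaks, a carbon-nitrogen single bond becomes a double bond and a carbon-nitrogen double bond becomes a single bond; the members are steps that start from one molecule, all from a public data set and recomputed here. In the steps of one class the same bonds change and the same ones share an atom; the members have at most 9 non-hydrogen atoms.

The reactant is an open chain that branches at N6. That nitrogen has three neighbours: C4, C5 and an amino group. C4 bears one hydrogen and a double bond to an imine nitrogen, which carries a hydrogen of its own. C5 bears a methyl group and is double-bonded to N3, and N3 carries one hydrogen. As drawn, N3 and C4 have no bond between them: they stand on the two different arms that leave N6, with C5 and N6 as the atoms between them. C4-N3 forms between the imine carbon and the terminal nitrogen of the other arm, and N6-C4 breaks at the branching atom. In the same step N6-C5 rises to a double bond and C5-N3 drops to a single bond. At the saddle point the four reacting atoms C4, N3, C5 and N6 form a ring, in that order. The product is an open chain in which N3 bears C4, C5 and its hydrogen, C4 stands between N3 and the imine nitrogen, and N6 bears C5 and the amino group alone.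

The two barriers told here count from the minimum at the reactant end of the path; in this class one molecule passes through the saddle point; all at B3LYP-D3(BJ)/def2-SVP, geometries and harmonic frequencies too, as an ideal gas at 298.15 K and 1 atm. A free energy of activation holds more than the electronic barrier: the changes in zero-point energy and thermal enthalpy, and the entropy change times minus the temperature. The electronic barrier of this step, 55.3 kcal/mol, becomes 52.9 kcal/mol in free energy: the correction amounts to -2.4 kcal/mol. In the 76 steps counted for this class the median correction is -1.8 kcal/mol, four in five from -3.2 kcal/mol to -0.7 kcal/mol; this step's correction lies inside that range. The rule to carry over: electronic barrier less 1.8 kcal/mol gives the barrier in free energy, within 1.4 kcal/mol for at least four in five counted steps. Applied here the rule yields 53.5 kcal/mol, the calculation 52.9 kcal/mol; that leaves 0.6 kcal/mol, which is inside the margin.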